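I read the reaction as drawn: `Cl[C:8]1=[CH:6][CH:9]=[CH:2]C1.FC[CH:7]=[O:3]>>FC[C@H:7]1[C@@:8]2(Cl)C[C@H:2]([CH:9]=[CH:6]2)[O:3]1`. Chlorine sits on C8. That atom gains a bond, so the group stands right on a reacting atom. The other member carries a methyl group in that place, in `C[C:8]1=[CH:6][CH:9]=[CH:2]C1`. The partner `[O:3]=[CH:7]CF` is the same in both, with the fluoromethyl group on C7. C2, the other end of the ring's diene, carries only hydrogen. I count five atoms in the ring, and a methylene carbon closes it between C2 and C8. Two bonds form: C8-C7 and C2-O3. C7-O3 drops to a single bond. C8-C6 and C9-C2 drop to single bonds, and C6-C9 rises to a double bond.

Now the forecaster's line of thought. The forecaster reasoned that the aldehyde would accept electron density and that the ring's willingness to give it would set the barrier. It judged that methyl would be a mild donor and would help the ring give density to C7. It reasoned that chlorine would pull density away by induction and that its lone pairs would only partly compensate. The two groups were expected to be alike in size at C8. The forecaster expected the methyl member to have the lower barrier, and it guessed how wide the gap would be.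

For energies, energies are given in electronic energy at ωB97M-V/def2-TZVP//B3LYP-D3(BJ)/def2-SVP in the gas phase and a barrier is counted from the separated molecules, unless something else is named. The blind forecast that the methyl member would have the lower barrier holds: the barrier in electronic energy above the separated molecules at ωB97M-V/def2-TZVP//B3LYP-D3(BJ)/def2-SVP in the gas phase for the methyl member, 19.6 kcal/mol, is lower than that for the chloro member, 21.0 kcal/mol. On the size of the gap, the blind forecast of 2.0 kcal/mol for the gap by which the methyl member would lie below the other, both barriers taken in electronic energy above the separated molecules at ωB97M-V/def2-TZVP//B3LYP-D3(BJ)/def2-SVP in the gas phase, came out 0.6 kcal/mol too large, which counts as a hit. From one member to the other, the barrier in electronic energy above the separated molecules at ωB97M-V/def2-TZVP//B3LYP-D3(BJ)/def2-SVP in the gas phase of the chloro member lies 1.4 kcal/mol above that of the methyl member.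

I turn to the transition states. In each member the reacting atoms form a ring of six atoms, exo. By bond order is meant the Wiberg bond order in the IAO basis, at B3LYP-D3(BJ)/def2-SVP. I ask about C8-C7, the bond at the changed atom, and then about C2-O3. For these two bonds and their balance, the two members are about the same in the mean share of their change in bond order that the two forming bonds have made, the share of its change in bond order that C8-C7 has made, the share of its change in bond order that C2-O3 has made and the synchronicity, all at the transition state. On the place of the saddle point along the path, the transition state is central in both members.

Where does the step end? I write the two products down: `FC[C@@H]1O[C@H]2C=C[C@]1(Cl)C2` for chlorine and `C[C@]12C=C[C@H](C1)O[C@@H]2CF` for methyl. The reaction energy in electronic energy between the separate, relaxed molecules of the two sides at ωB97M-V/def2-TZVP//B3LYP-D3(BJ)/def2-SVP in the gas phase for the methyl member, -14.2 kcal/mol, and that for the chloro member, -14.6 kcal/mol, are about the same.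

I take one last pair of barriers. The barrier in electronic energy above the separated molecules at B3LYP-D3(BJ)/def2-SVP in the gas phase for the methyl member, 14.9 kcal/mol, is lower than that for the chloro member, 16.6 kcal/mol.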